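Question: for the step below, how high is the barrier, and what does that figure become as the kind of energy quoted is changed?

Answer: in `CC(C)[C:7]#[N+:1][N-:2]/[C:9](C)=[N:4]/c1ccccc1>>CC(C)[c:7]1[n:4](-c2ccccc2)[c:9](C)[n:2][n:1]1` the one bond to be made is C7-N4, and no bond is drawn as breaking. The step drawn here, read from left to right, is a ring closure of an N-imidoyl nitrile imine to a 4H-1,2,4-triazole. The reacting chain of the reactant runs C7, N1, N2, C9, N4. C7 carries the isopropyl group and is triply bonded to N1, which bears a formal positive charge. N2 bears a formal negative charge and is singly bonded to N1 and to C9. C9 carries the methyl group and is doubly bonded to N4, and N4 carries the phenyl group. Closing C7-N4 joins the two ends of that chain. The product has a five-membered ring and no formal charges. In its Kekulé drawing, C7-N1 drops from a triple to a double bond, N2-C9 rises to a double bond, and C9-N4 drops to a single bond.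

Two things are open. How high does the saddle point between the two minima stand? And how far does that height move when one kind of energy replaces another?

For the figures that come next, unless the sentence names something else, read every energy as electronic energy at ωB97M-V/def2-TZVP on geometries from B3LYP-D3(BJ)/def2-SVP in the gas phase and every barrier as measured from the minimum at the reactant end of the path. On that convention the calculation finds a barrier of 2.6 kcal/mol above the minimum at the reactant end of the path, in electronic energy at ωB97M-V/def2-TZVP//B3LYP-D3(BJ)/def2-SVP in the gas phase. This bare electronic figure is the starting point. Zero-point energy is the next term to bring in. With that term the step has a barrier of 2.1 kcal/mol above the minimum at the reactant end of the path, in electronic energy with zero-point energy at ωB97M-V/def2-TZVP//B3LYP-D3(BJ)/def2-SVP in the gas phase.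

The enthalpy of activation is the enthalpy of the saddle point minus that of the reactant minimum, with zero-point and thermal energy terms included in both. For this step the computed value appears as a barrier of 1.6 kcal/mol above the minimum at the reactant end of the path, in enthalpy at ωB97M-V/def2-TZVP//B3LYP-D3(BJ)/def2-SVP in the gas phase. The barrier, counted from the minimum at the reactant end of the path, moves by 1.0 kcal/mol when enthalpy takes the place of electronic energy at B3LYP-D3(BJ)/def2-SVP in the gas phase: the two values count as about the same.

Free energy is the next kind. The harmonic treatment of the vibrations brings a barrier of 3.0 kcal/mol above the minimum at the reactant end of the path, in free energy (harmonic, 1 atm) at ωB97M-V/def2-TZVP//B3LYP-D3(BJ)/def2-SVP in the gas phase. The low modes are the part of that treatment open to choice, and the step then shows a barrier of 2.7 kcal/mol above the minimum at the reactant end of the path, in free energy (low modes after Grimme, 1 atm) at ωB97M-V/def2-TZVP//B3LYP-D3(BJ)/def2-SVP in the gas phase. The barrier, counted from the minimum at the reactant end of the path, moves by 0.1 kcal/mol when free energy (low modes after Grimme, 1 atm) takes the place of electronic energy at B3LYP-D3(BJ)/def2-SVP in the gas phase: the two values count as about the same.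

The standard state is the remaining choice. The harmonic route then has a barrier of 3.0 kcal/mol above the minimum at the reactant end of the path, in free energy (harmonic, 1 M) at ωB97M-V/def2-TZVP//B3LYP-D3(BJ)/def2-SVP in the gas phase. The low-mode route has a barrier of 2.7 kcal/mol above the minimum at the reactant end of the path, in free energy (low modes after Grimme, 1 M) at ωB97M-V/def2-TZVP//B3LYP-D3(BJ)/def2-SVP in the gas phase.

That leaves where the step leads. The ring closure has a -58.0 kcal/mol reaction energy between the minima at the two ends of the path, in electronic energy at ωB97M-V/def2-TZVP//B3LYP-D3(BJ)/def2-SVP in the gas phase. The same closure has a -51.2 kcal/mol reaction energy between the minima at the two ends of the path, in electronic energy at B3LYP-D3(BJ)/def2-SVP in the gas phase.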